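Student: For `COC(=O)[C:8]1=[C:2](Br)[N:3](C)[C:4](=[O:9])[C:7]1=[O:1]>>COC(=O)[C:8](/[C:2](Br)=[N:3]/C)=[C:7]=[O:1].[C-:4]#[O+:9]`, how high is the barrier, and what does the transition state look like?

Tutor: The forecaster pictured C4 leaving the ring with O9 as carbon monoxide, while the ring electrons would flow into a ketene and an imine. As drawn, from left to right, this step is a loss of carbon monoxide from a pyrrole-2,3-dione to an imidoylketene.

Let us read the structures slowly, as anyone could without a computer. In the ring, C4 carries O9 and is bonded to N3 and C7. N3 bears the methyl group, C2 bears the bromine, and C8 bears the ester group. C7 is a ketone carbon, joined to C4 on one side and to C8 on the other. The bonds that break are N3-C4 and C4-C7, and both belong to C4.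

Now take those two bonds as the forecaster did. The forecaster reasoned that C4-C7 would be the weakest link in the ring. The forecaster thought both of its carbonyl carbons would be electron poor and that dipole repulsion would already lengthen the bond. C4-C7 should therefore be strongly stretched at the saddle point. The forecaster judged that lone-pair donation from N3 into the carbonyl would stabilize N3-C4, and it expected that bond to resist cleavage. N3-C4 should therefore be the less stretched of the two at the saddle point.

For the climb, the forecaster reasoned that carbon monoxide would be a poor leaving fragment (probably a mistake, as it is a stable molecule that is commonly extruded) and that two strong ring bonds would have to loosen against the stabilization of an amide. On the forecaster's reasoning, the barrier should carry both of those costs. The forecaster pictured the ketene and imine partly formed at the saddle point, and it expected a central transition state.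

Now to the height of the climb. Unless something else is named, an energy here is an electronic energy at ωB97X-D/def2-SVP on geometries from B3LYP-D3(BJ)/def2-SVP in the gas phase, and a barrier is counted from the reactant at its lowest located minimum. The calculation arrives at a 47.8 kcal/mol barrier in electronic energy above the reactant at its lowest located minimum at ωB97X-D/def2-SVP//B3LYP-D3(BJ)/def2-SVP in the gas phase. The blind forecast of 40.0 kcal/mol for the barrier in electronic energy above the reactant at its lowest located minimum at ωB97X-D/def2-SVP//B3LYP-D3(BJ)/def2-SVP in the gas phase came out 7.8 kcal/mol too low. Beside that climb stands a reaction energy in electronic energy between the separate, relaxed molecules of the two sides at ωB97X-D/def2-SVP//B3LYP-D3(BJ)/def2-SVP in the gas phase that comes to 34.8 kcal/mol.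

Next come the two ring bonds, one at a time. The path starts from an N3-C4 distance of 1.41 Å at the reactant end of the path, and the saddle point has an N3-C4 distance of 2.10 Å at the transition state. The forecast of 1.62 Å for N3-C4 came out 0.48 Å too short. The second bond starts from a C4-C7 distance of 1.56 Å at the reactant end of the path and stands at a C4-C7 distance of 2.17 Å at the transition state. The forecast of 2.10 Å for C4-C7 came out 0.07 Å too short, which counts as a hit.

Lengths are one measure, and bond orders are another. By bond order is meant the Wiberg bond order in the IAO basis, by charge the IAO charge, at B3LYP-D3(BJ)/def2-SVP. The bond order of N3-C4 at the transition state, 0.28, and that of C4-C7, 0.30, are about the same.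

Look at the drawn product side once more. N3-C2 rises to a double bond, C8-C2 drops to a single bond, C7-C8 rises to a double bond, and C4-O9 rises to a triple bond. The saddle point holds a bond order of 1.76 for N3-C2 at the transition state and a bond order of 1.12 for C8-C2. At the same point stand a bond order of 1.40 for C7-C8, a bond order of 2.01 for C7-O1 and a bond order of 2.35 for C4-O9.

How far have the breaking bonds come? N3-C4 has made 75% of its change in bond order, and C4-C7 has made 65% of its change in bond order. On average the two breaking bonds stand at 70% of their change in bond order. The path runs in one stage. The blind forecast that the transition state would be central does not hold: the saddle point is late. On the same geometries the more reliable ωB97M-V/def2-TZVP gives this step a barrier of 39.6 kcal/mol and a reaction energy of +23.3 kcal/mol.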